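`CC[C@:3]1(c2cccc(C#N)c2)[CH2:2][C:1](=O)[O:8]1`

The bonds that have to be made and broken all lie among C1, C2, C3 and O8 of this reaction: `CC[C@:3]1(c2cccc(C#N)c2)[CH2:2][C:1](=O)[O:8]1>>CC[C:3](c1cccc(C#N)c1)=[O:8].O=[C:1]=[CH2:2]`. As drawn, from left to right, this step is a [2+2] cycloreversion of a beta-lactone to a ketene and a carbonyl compound. The reactant, `CC[C@:3]1(c2cccc(C#N)c2)[CH2:2][C:1](=O)[O:8]1`, is one neutral molecule with a four-membered ring of three carbons and one oxygen. Going round that ring, C1 is the lactone carbonyl carbon, which carries an unlabelled exocyclic oxygen. On one side C1 is joined to the ring oxygen O8, and on the other to C2, a methylene carbon with two hydrogens. C2 is joined to C3, and C3 closes the ring through O8. C3 is a quaternary carbon and a stereocentre as drawn: beyond C2 and O8 it bears an ethyl group and a phenyl ring. That phenyl ring carries a cyano group meta to its point of attachment. The ethyl group, the phenyl ring and the cyano group keep all their connections in the reaction as drawn, and no hydrogen passes from one atom to another. C2-C3 breaks and O8-C1 breaks; these two bonds stand opposite each other in the ring. The products are the ketone `CC[C:3](=[O:8])c1cccc(C#N)c1` and the ketene `[CH2:2]=[C:1]=O`, both neutral. C3-O8 rises to a double bond, and C3 now bears three groups: O8, the ethyl group and the phenyl ring. C2-C1 rises to a double bond, and C1 now bears two double bonds, one to C2 and one to its own oxygen. Geometries from B3LYP-D3(BJ)/def2-SVP; on them electronic energies in the gas phase, barriers from the reactant at its lowest located minimum. The barrier of this step: 49.2 kcal/mol at B3LYP/def2-SVP; 48.6 kcal/mol at B3LYP-D3(BJ)/def2-SVP; the move, -0.6 kcal/mol. Eight of ten of the 161 steps of its class computed alike show a move between -1.1 kcal/mol and 0.0 kcal/mol, with a median of -0.6 kcal/mol: this step lies inside that span. In eight of ten or more of these steps the class's median, added to the barrier at B3LYP/def2-SVP, gave the barrier at B3LYP-D3(BJ)/def2-SVP to within 0.6 kcal/mol: on a next step of the class computed alike allow for that much. For this step too the sum came within the allowance: 48.6 kcal/mol, 0.0 kcal/mol from its barrier at B3LYP-D3(BJ)/def2-SVP.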